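Take the step as drawn, `CCC/[CH:3]=[N+:8]1/CCC(=O)[N-:9]1.C[N:4]=[CH2:5]>>CCC[C@H:3]1[N:8]2CCC(=O)[N:9]2[CH2:5][N:4]1C`, and look first at what sits on the reacting atoms. C3 carries a propyl group and one hydrogen, and a double bond joins it to N8, which bears the positive charge. N8 is bonded to N9, which bears the negative charge and stands next to a carbonyl group. The first reactant holds a five-membered ring with that carbonyl group in it. In the other reactant, N4 carries a methyl group, and C5 is a methylene end joined to N4 by a double bond. The step drawn here, read from left to right, is a 1,3-dipolar cycloaddition of an azomethine imine to an imine. Two bonds form: C3-N4 forms, and N9-C5 forms. C3-N8 drops to a single bond, and N4-C5 drops to a single bond. The transition state is endo: the methyl group on N4 points to the side of N8.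

What does it cost to reach that saddle point? And when you say "the barrier", which number do you mean? One saddle point carries several, all of them correct. Which kind of energy do you take, and from which zero do you count? Fix the convention now: what follows is electronic energy at ωB97M-V/def2-TZVP on geometries from B3LYP-D3(BJ)/def2-SVP in the gas phase, with each barrier counted from the separated molecules, wherever nothing else is named. On that footing the step has a barrier that comes to 9.2 kcal/mol above the separated molecules, in electronic energy at ωB97M-V/def2-TZVP//B3LYP-D3(BJ)/def2-SVP in the gas phase.

Now walk through the kinds of energy, one at a time. Zero-point energy is the vibrational energy that a molecule keeps even in its lowest vibrational state. Put that term in and you have a barrier that comes to 11.2 kcal/mol above the separated molecules, in electronic energy with zero-point energy at ωB97M-V/def2-TZVP//B3LYP-D3(BJ)/def2-SVP in the gas phase. What about enthalpy? Here the step shows a barrier that comes to 10.3 kcal/mol above the separated molecules, in enthalpy at ωB97M-V/def2-TZVP//B3LYP-D3(BJ)/def2-SVP in the gas phase. And free energy? The calculation puts a barrier that comes to 25.0 kcal/mol above the separated molecules, in free energy (harmonic, 1 atm) at ωB97M-V/def2-TZVP//B3LYP-D3(BJ)/def2-SVP in the gas phase. You can read that move as a shift as well: at B3LYP-D3(BJ)/def2-SVP in the gas phase, free energy (harmonic, 1 atm) in place of electronic energy raises the barrier, counted from the separated molecules, by 15.8 kcal/mol. What does the treatment of low modes do? The step then has a barrier that comes to 24.8 kcal/mol above the separated molecules, in free energy (low modes after Grimme, 1 atm) at ωB97M-V/def2-TZVP//B3LYP-D3(BJ)/def2-SVP in the gas phase. Change the standard state and you read a barrier that comes to 23.1 kcal/mol above the separated molecules, in free energy (harmonic, 1 M) at ωB97M-V/def2-TZVP//B3LYP-D3(BJ)/def2-SVP in the gas phase. With both changes in place you read a barrier that comes to 22.9 kcal/mol above the separated molecules, in free energy (low modes after Grimme, 1 M) at ωB97M-V/def2-TZVP//B3LYP-D3(BJ)/def2-SVP in the gas phase.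

From where do you count? Everything so far starts from the separated molecules. The two reactants also form a complex, and that minimum is a zero of its own. Start there and you have a barrier that comes to 14.9 kcal/mol above the complex of the two partners, in electronic energy at ωB97M-V/def2-TZVP//B3LYP-D3(BJ)/def2-SVP in the gas phase. The same zero carries a barrier that comes to 17.7 kcal/mol above the complex of the two partners, in free energy (low modes after Grimme, 1 atm) at ωB97M-V/def2-TZVP//B3LYP-D3(BJ)/def2-SVP in the gas phase. How far apart do the two zeros lie? Counted from the complex of the two partners the barrier in electronic energy at B3LYP-D3(BJ)/def2-SVP in the gas phase is 7.2 kcal/mol higher than counted from the separated molecules. Keep basis-set superposition in mind: with a double-zeta basis, partners that sit close use each other's basis functions, so the complex and the saddle point both come out a few kcal/mol too low relative to the separated molecules.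

Where does the step lead? It ends in `CCC[C@@H:3]1[N:4](C)[CH2:5][N:9]2C(=O)CC[N:8]12`, with C3-N4 and N9-C5 as new bonds. The calculation gives a reaction energy of -22.7 kcal/mol between the minima at the two ends of the path, in electronic energy at B3LYP-D3(BJ)/def2-SVP in the gas phase. The step also shows a reaction energy of -26.0 kcal/mol between the minima at the two ends of the path, in electronic energy at ωB97M-V/def2-TZVP//B3LYP-D3(BJ)/def2-SVP in the gas phase.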